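`Cl[C:4]([CH:6]=[CH2:3])=[CH2:7].CO/[CH:1]=[CH:8]/C=O`

Put yourself beside somebody who sees only the two drawn molecules and the bonds that must change. The forecaster thought at once of a single closing motion in which both new bonds would arise through one transition state. What did it make of the substituents? The forecaster reasoned that the aldehyde group on C8 would pull electron density out of the alkene. It reasoned that the methoxy group on C1 would push density back in, so that the pull of the aldehyde would be damped. To the forecaster the alkene should therefore be polarised, and the two new bonds should differ in how far they have come. It pictured C7 reaching toward C1 as the closer contact, while C3-C8 was expected to stay the longer one. The forecaster argued that the back-donation of the methoxy group should keep the difference between the two lengths small. It judged both contacts to lie about midway between mere touching and a finished bond, so the transition state should be central. For the barrier, the forecaster assumed a diene of middling reactivity and a damped reaction partner, and it guessed a middling height.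

Now you can turn to the molecules themselves, and names come before anything else: partner A is `[CH2:3]=[CH:6][C:4](=[CH2:7])Cl`, which bears C3, C4, C6 and C7, and partner B is `CO/[CH:1]=[CH:8]/C=O`, which bears C1 and C8. Read the whole change off the labelled reaction, `Cl[C:4]([CH:6]=[CH2:3])=[CH2:7].CO/[CH:1]=[CH:8]/C=O>>CO[C@@H:1]1[CH2:7][C:4](Cl)=[CH:6][CH2:3][C@H:8]1C=O`. C3-C8 forms and C7-C1 forms, so a six-membered ring closes, with the chlorine on C4.

What does the saddle point look like? In the optimised structure the reacting atoms form a ring of six, in the exo arrangement, with the aldehyde carbonyl group s-cis to the C1-C8 double bond, and the vibration that carries the system over the saddle has a single imaginary frequency of 545i cm-1. Take the contact at the chlorine-bearing side of partner A, where the geometry has C7-C1 measuring 1.95 Å at the transition state. On that length, the forecast of 2.20 Å for C7-C1 was 0.25 Å too long. At the other end of the ring you find C3-C8 measuring 2.53 Å. The forecast of 2.30 Å for C3-C8 was 0.23 Å too short. The difference between the two lengths is thus larger than the forecaster expected.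

How far have the bonds come at that point? You need a yardstick for that question: the bond orders are of Wiberg's kind, in the IAO basis, at B3LYP-D3(BJ)/def2-SVP. By this yardstick the bond order of C7-C1 at the transition state, 0.51, is larger than that of C3-C8, 0.26. Expressed as progress, C7-C1 has made 53% of its change in bond order at the transition state, while C3-C8 has made 27% of its change in bond order. For the pair as a whole, the two forming bonds have made 40% of their change in bond order on average. As to where the saddle point lies on the way from reactants to product, the blind forecast that the transition state would be central does not hold: the transition state is early.

What does it cost to get there? A convention is needed before any energy is named: unless something else is named, an energy here is an electronic energy at ωB97M-V/def2-TZVP on geometries from B3LYP-D3(BJ)/def2-SVP in the gas phase, and a barrier is counted from the separated molecules. Look at the two partners one by one: the electronic distortion energy of partner A at B3LYP-D3(BJ)/def2-SVP in the gas phase, 21.0 kcal/mol, is larger than that of partner B, 16.4 kcal/mol. Against that cost the calculation sets an electronic interaction energy of -20.3 kcal/mol between the two distorted partners at the transition state at B3LYP-D3(BJ)/def2-SVP in the gas phase. How high is the climb itself? Computed for the two molecules coming from apart, it appears as a 24.2 kcal/mol barrier in electronic energy above the separated molecules at ωB97M-V/def2-TZVP//B3LYP-D3(BJ)/def2-SVP in the gas phase. The blind forecast of 20.0 kcal/mol for the barrier in electronic energy above the separated molecules at ωB97M-V/def2-TZVP//B3LYP-D3(BJ)/def2-SVP in the gas phase was 4.2 kcal/mol too low.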